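The step to read is `N#C[C:7]1=[CH:9][CH:6]=[CH:2]C1.CCOC(=O)[C:5]#[CH:8]>>CCOC(=O)[C:5]1=[CH:8][C@H:2]2C[C@:7]1(C#N)[CH:9]=[CH:6]2`. In the five-membered ring of `N#C[C:7]1=[CH:9][CH:6]=[CH:2]C1`, C7 carries the cyano group and C2 carries a hydrogen, and a methylene carbon links these two ring carbons. In `[CH:8]#[C:5]C(=O)OCC`, C5 carries the ester group and C8 carries a hydrogen. As drawn, two bonds form, C7-C5 and C2-C8, so the carbon with the cyano group becomes bonded to the carbon with the ester group. C9-C6 rises to a double bond, while C7-C9 and C6-C2 drop to single bonds, and the triple bond C5-C8 ends as a double bond. At the transition state, C7, C9, C6, C2, C8 and C5 make up a ring of six atoms.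

The step drawn here, read from left to right, is a Diels-Alder reaction with an alkyne as the dienophile. Turning an acyl group about its bond to the alkyne carbon can give more than one saddle point, and only one of them is given here, so its barrier is not shown to be the lowest; in a check of twelve reactions of ester and ketone alkynes (b3lyp-d3bj with def2-svp, three starts each, one group turned) two or three were found, the next about as high as the lowest on ten.

The forecaster reasoned that the cyano group would make this diene less nucleophilic than the parent cyclopentadiene. With an ester on the dienophile, both partners should be electron-poor, and the polarization that speeds such additions should be muted. The forecaster judged that a diene locked in its reactive arrangement would still be a very good one. The alkyne, the cyano group and the quaternary centre at C7 were all expected to push the barrier up. For the energy of the whole step, the forecaster expected a clearly downhill change from a triple bond and a diene to a rigid bicycle. An alkyne dienophile should release more energy than an alkene because the product would keep a conjugated ester and alkene.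

The setting, unless another is named: electronic energy, ωB97M-V/def2-TZVP//B3LYP-D3(BJ)/def2-SVP, the gas phase, with a barrier measured from the separated molecules. For this cycloaddition the calculation finds a 16.6 kcal/mol barrier above the separated molecules, in electronic energy at ωB97M-V/def2-TZVP//B3LYP-D3(BJ)/def2-SVP in the gas phase. On the barrier, the blind forecast of 20.0 kcal/mol for the barrier in electronic energy above the separated molecules at ωB97M-V/def2-TZVP//B3LYP-D3(BJ)/def2-SVP in the gas phase turned out 3.4 kcal/mol too high.

That same saddle point can be quoted in other kinds of energy. The first correction brings a 17.7 kcal/mol barrier above the separated molecules, in electronic energy with zero-point energy at ωB97M-V/def2-TZVP//B3LYP-D3(BJ)/def2-SVP in the gas phase. Enthalpy comes next, with a 17.3 kcal/mol barrier above the separated molecules, in enthalpy at ωB97M-V/def2-TZVP//B3LYP-D3(BJ)/def2-SVP in the gas phase.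

The free energy of activation is the free energy of the saddle point minus that of the separated molecules, each taken in the same standard state. Its harmonic form appears as a 30.6 kcal/mol barrier above the separated molecules, in free energy (harmonic, 1 atm) at ωB97M-V/def2-TZVP//B3LYP-D3(BJ)/def2-SVP in the gas phase. Turning to the low modes, the step shows a 31.5 kcal/mol barrier above the separated molecules, in free energy (low modes after Grimme, 1 atm) at ωB97M-V/def2-TZVP//B3LYP-D3(BJ)/def2-SVP in the gas phase. The standard state is the remaining choice, and the harmonic treatment then stands at a 28.7 kcal/mol barrier above the separated molecules, in free energy (harmonic, 1 M) at ωB97M-V/def2-TZVP//B3LYP-D3(BJ)/def2-SVP in the gas phase. The low-mode treatment, in turn, stands at a 29.6 kcal/mol barrier above the separated molecules, in free energy (low modes after Grimme, 1 M) at ωB97M-V/def2-TZVP//B3LYP-D3(BJ)/def2-SVP in the gas phase.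

The path leads on to the bicyclic product. The step has a reaction energy of -32.0 kcal/mol between the minima at the two ends of the path, in electronic energy at ωB97M-V/def2-TZVP//B3LYP-D3(BJ)/def2-SVP in the gas phase. It also has a reaction energy of -28.4 kcal/mol between the minima at the two ends of the path, in electronic energy at B3LYP-D3(BJ)/def2-SVP in the gas phase. The calculation adds a reaction energy of -38.1 kcal/mol between the separate, relaxed molecules of the two sides, in electronic energy at ωB97M-V/def2-TZVP//B3LYP-D3(BJ)/def2-SVP in the gas phase. The blind forecast of -36.0 kcal/mol for the reaction energy in electronic energy between the separate, relaxed molecules of the two sides at ωB97M-V/def2-TZVP//B3LYP-D3(BJ)/def2-SVP in the gas phase turned out 2.1 kcal/mol too high.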